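Reading `C/[N:4]=[N+:3](\C)[N-:1]C.N#CC[C:9]#[CH:8]>>C[N:4]1[N:3](C)[N:1](C)[C:9](CC#N)=[CH:8]1` as drawn: N1, N3 and N4 each carry a methyl group, C8 is the terminal alkyne carbon with its hydrogen, and C9 carries the cyanomethyl group. N1 has the formal negative charge and N3 the formal positive one. N4-C8 and N1-C9 form, so a five-membered ring closes. N4-N3 drops to a single bond and C8-C9 drops to a double bond.

As drawn, from left to right, this step is a 1,3-dipolar cycloaddition of an azimine to an alkyne.

From the structures alone, the forecaster reasoned that the azimine would be a strong nucleophile at its termini, with a high-lying filled orbital. The alkyne should be only mildly activated, since its cyano group would act inductively across the methylene. The main cost was expected to be bending the linear alkyne and pyramidalizing the nitrogens. The forecaster concluded that the high filled orbital should bring the barrier down, while the alkyne should keep it from being very low. For the overall energy change, the forecaster reasoned that two pi bonds would be traded for two sigma bonds. Quenching the charge separation of the dipole should add to the gain. Repulsion between the nitrogen lone pairs should temper it, but the net should still be strongly downhill.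

Convention for everything below: unless something else is named, barriers are counted from the separated molecules and given in electronic energy, in the gas phase, at ωB97M-V/def2-TZVP//B3LYP-D3(BJ)/def2-SVP.

The climb from the two partners comes to a 15.9 kcal/mol barrier at ωB97M-V/def2-TZVP//B3LYP-D3(BJ)/def2-SVP in the gas phase, in electronic energy, above the separated molecules. The blind forecast of 16.0 kcal/mol for the barrier in electronic energy above the separated molecules at ωB97M-V/def2-TZVP//B3LYP-D3(BJ)/def2-SVP in the gas phase proved 0.1 kcal/mol too high, which counts as a hit.

Next, the zero. Shift it to the minimum at the reactant end, and the same saddle point has a 23.2 kcal/mol barrier at ωB97M-V/def2-TZVP//B3LYP-D3(BJ)/def2-SVP in the gas phase, in electronic energy, above the complex of the two partners. Counted from the complex of the two partners the barrier in electronic energy at B3LYP-D3(BJ)/def2-SVP in the gas phase is 9.6 kcal/mol higher than counted from the separated molecules. One caution: in a basis of this size each partner borrows the other's basis functions once the two are close, which lowers the complex and the transition state by a few kcal/mol against the separated molecules (basis-set superposition).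

Now the level of theory, on unchanged geometries. In the calculation, with the saddle point and the minima on both sides kept as optimised at B3LYP-D3(BJ)/def2-SVP, the barrier in electronic energy above the separated molecules in the gas phase comes to 11.6 kcal/mol at B3LYP-D3(BJ)/def2-SVP, 10.7 kcal/mol at B3LYP-D3(BJ)/6-31G(d), 15.8 kcal/mol at B3LYP-D3(BJ)/def2-TZVP and 15.9 kcal/mol at ωB97M-V/def2-TZVP. Taking the shifts one at a time, set against B3LYP-D3(BJ)/def2-SVP, B3LYP-D3(BJ)/def2-TZVP//B3LYP-D3(BJ)/def2-SVP raises the barrier, counted from the separated molecules, by 4.2 kcal/mol; both barriers are in electronic energy in the gas phase. Next, set against B3LYP-D3(BJ)/def2-SVP, B3LYP-D3(BJ)/6-31G(d)//B3LYP-D3(BJ)/def2-SVP moves the barrier, counted from the separated molecules, by 0.9 kcal/mol: the two values count as about the same; both barriers are in electronic energy in the gas phase.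

Solvent shifts come last, one model at a time. Going from the gas phase to a conductor-like polarizable continuum model of acetonitrile at B3LYP-D3(BJ)/def2-SVP, in electronic energy, raises the barrier, counted from the separated molecules, by 4.1 kcal/mol, and going from the gas phase to the SMD (solvation model based on density) continuum model of acetonitrile at B3LYP-D3(BJ)/def2-SVP, in electronic energy, raises the barrier, counted from the separated molecules, by 3.6 kcal/mol. Then the second solvent: going from the gas phase to a conductor-like polarizable continuum model of toluene at B3LYP-D3(BJ)/def2-SVP, in electronic energy, raises the barrier, counted from the separated molecules, by 2.3 kcal/mol, and going from the gas phase to the SMD (solvation model based on density) continuum model of toluene at B3LYP-D3(BJ)/def2-SVP, in electronic energy, raises the barrier, counted from the separated molecules, by 1.4 kcal/mol.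

Now where the step leads. The step has a reaction energy of -56.7 kcal/mol at ωB97M-V/def2-TZVP//B3LYP-D3(BJ)/def2-SVP in the gas phase, in electronic energy, between the separate, relaxed molecules of the two sides. The blind forecast of -48.0 kcal/mol for the reaction energy in electronic energy between the separate, relaxed molecules of the two sides at ωB97M-V/def2-TZVP//B3LYP-D3(BJ)/def2-SVP in the gas phase proved 8.7 kcal/mol too high. The path carries a reaction energy of -43.0 kcal/mol at ωB97M-V/def2-TZVP//B3LYP-D3(BJ)/def2-SVP in the gas phase, in electronic energy, between the minima at the two ends of the path. The calculation also has a reaction energy of -41.2 kcal/mol at B3LYP-D3(BJ)/def2-SVP in the gas phase, in electronic energy, between the minima at the two ends of the path.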